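What exactly changes in this molecule as it comes apart, and what am I to make of its barrier?

Let us start with the drawing and with the groups on and next to the reacting atoms: `CS[C:4](=[S:8])[O:7][CH2:9][CH2:3]C1CC1>>CS[C:4]([SH:8])=[O:7].C1CC1[CH:3]=[CH2:9]`. The step drawn here, read from left to right, is a Chugaev elimination.

The reactant, `CS[C:4](=[S:8])[O:7][CH2:9][CH2:3]C1CC1`, has a central carbon, C4, with three partners: a methylthio group, the sulfur S8 through a double bond, and the oxygen O7 through a single bond. O7 is bonded to C9, a methylene carbon, and C9 is bonded to C3, a second methylene carbon. Besides C9, C3 bears the hydrogen H3, one other hydrogen and a cyclopropyl group. That three-membered ring is a bystander as drawn: none of its bonds is on the list of those that change.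

Now follow H3. It passes from carbon to sulfur: the H3-C3 bond breaks and the H3-S8 bond forms. At the other end of the chain, the C9-O7 bond breaks, and this separates the reactant into two molecules. At the saddle point, the reacting atoms H3, S8, C4, O7, C9 and C3 form a ring of six atoms.

Two products result. In `CS[C:4](=[O:7])[SH:8]`, C4 now has a double bond to O7 and a single bond to S8, and S8 bears the former H3. In `[CH2:9]=[CH:3]C1CC1`, C3-C9 is a new double bond, with C3 bearing the cyclopropyl group and one hydrogen, and C9 standing as a methylene end.

On geometries from B3LYP-D3(BJ)/def2-SVP throughout: electronic energies in the gas phase, with barriers from the reactant at its lowest located minimum. At B3LYP/def2-SVP this step's barrier is 40.5 kcal/mol, at B3LYP-D3(BJ)/def2-SVP 39.7 kcal/mol: a move by -0.8 kcal/mol. Of its class 105 steps are computed alike: for them that move has a median of -0.4 kcal/mol, and eight of ten lie between -1.7 kcal/mol and +0.7 kcal/mol: this step lies inside that span. A small median move, -0.4 kcal/mol: what counts on a next step of this class computed alike is the allowance, 1.3 kcal/mol around the barrier at B3LYP/def2-SVP with the median added: it held in eight of ten or more of these steps. On this step itself 40.5 kcal/mol with the median added gives 40.1 kcal/mol, 0.4 kcal/mol from the 39.7 kcal/mol at B3LYP-D3(BJ)/def2-SVP: within that allowance; with nothing added the two barriers lie 0.8 kcal/mol apart; this step is one of the 105 steps counted.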